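The question is how far along its path the saddle point of this step lies, and where that places the step among others of its class. The step as drawn is `C/C(C1OCCO1)=[C:2]1\[CH2:8][C:1](=O)[O:7]1>>CC(C1OCCO1)=[C:2]=[O:7].O=[C:1]=[CH2:8]`, and the groups at the reacting atoms can be read straight off it. As drawn, from left to right, this step is a [2+2] cycloreversion of a 4-alkylidene beta-lactone to two ketenes.

The reactant is a four-membered lactone with an exocyclic carbon-carbon double bond. Its ring atoms run C2, C8, C1, O7: C2 is bonded to C8, C8 to C1, C1 to O7, and O7 back to C2. C1 is the carbonyl carbon of the lactone and bears the oxygen outside the ring, and O7 is the ring oxygen of the ester group. C8 is a methylene carbon with two hydrogens and no other substituent. C2 is the alkene carbon of the ring, and its double bond runs out of the ring to a carbon that bears a methyl group and a dioxolane ring. That dioxolane ring is attached through its acetal carbon, the carbon between its two oxygens. The methyl group and the dioxolane ring therefore stand next to C2, one bond away from it. The C8 and C1 side of the ring carries only the two hydrogens and the carbonyl oxygen.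

Two bonds break in this step, C8-C2 and C1-O7, and they are opposite sides of the ring. No new bond forms between separate atoms. The other two ring bonds stay in place and change their order. C8-C1 rises to a double bond, and with the carbonyl oxygen kept on C1 this gives the unsubstituted ketene `[CH2:8]=[C:1]=O`, in which C1 is the central carbon and C8 the methylene end. O7-C2 rises to a double bond as well. C2 keeps its double bond to the substituted carbon and becomes the central carbon of the second ketene, `CC(=[C:2]=[O:7])C1OCCO1`, with O7 as its oxygen. Each product thus takes two of the former ring atoms, and the methyl group and the dioxolane ring both end up on the terminal carbon of the second ketene.

At B3LYP-D3(BJ)/def2-SVP in the gas phase: electronic energies, counted from the minimum at the reactant end of the path; a bond's progress is the share made of its change in Wiberg bond order between the path's two ends. The barrier comes to 49.5 kcal/mol, the reaction energy to +26.6 kcal/mol. At the saddle point C8-C2 measures 1.66 Å (bond order 0.71) and C1-O7 measures 2.43 Å (bond order 0.14). 58%: so far, on the mean, the two breaking bonds have come at the saddle point; over 53 steps of the class, computed alike, the median is 57%, and the middle eight tenths run from 54% to 62%: this step lies inside that span. Halved at the median of their reaction energies, +24.5 kcal/mol, these steps show a median of 60% at the saddle points of the less uphill half and of 56% in the other half: in this class the bonds have come further at the saddle points of the less uphill steps; this step is of the more uphill half. Beside two other classes computed alike, from the most downhill on, each with its median reaction energy and the median of how far the bonds have come at its saddle points: a gas-phase shift of a hydrogen from oxygen to silicon within the Lewis adduct of a silylene with a single water or alcohol molecule, the second half of the insertion into the O-H bond, 97 steps: -55.3 kcal/mol, 60%; a cycloreversion of a primary ozonide to a carbonyl oxide and a carbonyl compound, 32 steps: -10.1 kcal/mol, 54%; this step's class, 53 steps: +24.5 kcal/mol, 57%. Of every 100 steps of this step's class 0 have the bond in C8-C2's place further along at the saddle point, 98 the one in C1-O7's place, and in 2 the two are level or no call can be made; in this step C1-O7 is the further along. Eight of ten or more of the steps of this step's class keep within 5 points of its median; allow for as much on a next step of the class.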